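`C[N+:4]([CH-:3][C:8](Cl)=[CH2:6])=[CH2:2]`

A methyl group sits on N4 and a chlorine atom on C8 in the step `C[N+:4]([CH-:3][C:8](Cl)=[CH2:6])=[CH2:2]>>C[N:4]1[CH:3]=[C:8](Cl)[CH2:6][CH2:2]1`. As drawn, from left to right, this step is a 1,5-electrocyclisation of a C-vinyl azomethine ylide. The reactant is an open chain that runs from the methylene end C2 through N4, C3 and C8 to the methylene end C6. N4 carries a formal positive charge and is double-bonded to C2. C3 carries a formal negative charge and one hydrogen, and it stands between N4 and C8. C8 is double-bonded to C6. The new bond C2-C6 forms between the two methylene ends and closes a five-membered ring of N4, C3, C8, C6 and C2. N4-C2 drops to a single bond, C8-C6 drops to a single bond, and C3-C8 rises to a double bond. The product has no formal charge on N4 or C3. No structure was relaxed in a solvent model: each such model acts on the gas-phase geometries as they are; the barriers told here are electronic energies, all at B3LYP-D3(BJ)/def2-SVP; the zero of every barrier is the reactant at its lowest located minimum. This step's barrier stands at 11.0 kcal/mol in a conductor-like polarizable continuum model of acetonitrile and at 10.4 kcal/mol in the SMD (solvation model based on density) continuum model of acetonitrile: the change of model shifts the barrier by -0.6 kcal/mol. With 169 steps of this class counted, eight of ten shifts lie from -0.6 kcal/mol to -0.3 kcal/mol, around a median of -0.5 kcal/mol; this step, itself counted, lies at the lower edge of that span. Turning to a further step of this class, the barrier in the SMD model of acetonitrile is estimated as the one in the conductor-like model of acetonitrile less 0.5 kcal/mol; the margin on that is 0.2 kcal/mol, the span's greatest distance from the median; what the margin covers is the shift's spread among the counted steps, not a model's error. Worked through for this step, 11.0 kcal/mol less 0.5 kcal/mol equals 10.5 kcal/mol; in the SMD model of acetonitrile the calculation finds 10.4 kcal/mol, and that leaves 0.1 kcal/mol, inside the margin; the barrier in the conductor-like model of acetonitrile, left as it is, lies 0.6 kcal/mol from the value computed in the SMD model of acetonitrile.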